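The bonds to be made and broken can be read from the step as drawn, `COc1ccc([C:1]#[N+:4][C-:3](C)[CH:6]=[CH2:5])cc1>>COc1ccc([C:1]2=[N:4][C:3](C)=[CH:6][CH2:5]2)cc1`. One new bond forms, C1-C5, and no bond breaks. C3-C6 rises to a double bond, C1-N4 drops from a triple to a double bond and C6-C5 drops to a single bond. C1 carries the aryl ring with its methoxy group, C3 carries the methyl group, and C5 is the methylene end of the vinyl group. The product holds a five-membered ring with the nitrogen as one of its members.

As drawn, from left to right, this step is a 1,5-electrocyclisation of a C-vinyl nitrile ylide.

What, then, is the barrier to closing C1-C5? One and the same saddle point can be quoted in several kinds of energy. Which number belongs to which kind, and how far apart do these numbers lie?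

The starting point needs fixing. For all that comes next, the level is ωB97M-V/def2-TZVP//B3LYP-D3(BJ)/def2-SVP in the gas phase, the energies are given in electronic energy and a barrier is counted from the reactant at its lowest located minimum, unless something else is named.

In the calculation, the ring closure faces a barrier of 8.8 kcal/mol at ωB97M-V/def2-TZVP//B3LYP-D3(BJ)/def2-SVP in the gas phase, in electronic energy, above the reactant at its lowest located minimum.

What happens once the zero-point term enters? The same closure then has a barrier of 8.3 kcal/mol at ωB97M-V/def2-TZVP//B3LYP-D3(BJ)/def2-SVP in the gas phase, in electronic energy with zero-point energy, above the reactant at its lowest located minimum. Going from electronic energy to electronic energy with zero-point energy at B3LYP-D3(BJ)/def2-SVP in the gas phase moves the barrier, counted from the reactant at its lowest located minimum, by 0.5 kcal/mol: the two values count as about the same.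

Enthalpy is the next kind to settle. The enthalpy of activation is the enthalpy difference between the saddle point and the reactant: the electronic energy difference corrected for zero-point and thermal energy at constant pressure. For this ring closure, the computed value is a barrier of 7.7 kcal/mol at ωB97M-V/def2-TZVP//B3LYP-D3(BJ)/def2-SVP in the gas phase, in enthalpy, above the reactant at its lowest located minimum. Going from electronic energy to enthalpy at B3LYP-D3(BJ)/def2-SVP in the gas phase lowers the barrier, counted from the reactant at its lowest located minimum, by 1.1 kcal/mol.

Where does free energy place the saddle point? With every mode treated as harmonic, the closure has a barrier of 9.3 kcal/mol at ωB97M-V/def2-TZVP//B3LYP-D3(BJ)/def2-SVP in the gas phase, in free energy (harmonic, 1 atm), above the reactant at its lowest located minimum. Going from electronic energy to free energy (harmonic, 1 atm) at B3LYP-D3(BJ)/def2-SVP in the gas phase moves the barrier, counted from the reactant at its lowest located minimum, by 0.5 kcal/mol: the two values count as about the same.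

How far does the treatment of the low modes move that number? Handled after Grimme, they give the closure a barrier of 9.0 kcal/mol at ωB97M-V/def2-TZVP//B3LYP-D3(BJ)/def2-SVP in the gas phase, in free energy (low modes after Grimme, 1 atm), above the reactant at its lowest located minimum. Going from electronic energy to free energy (low modes after Grimme, 1 atm) at B3LYP-D3(BJ)/def2-SVP in the gas phase moves the barrier, counted from the reactant at its lowest located minimum, by 0.2 kcal/mol: the two values count as about the same.

The standard state is the last question about the barrier. With harmonic modes, the new standard state gives a barrier of 9.3 kcal/mol at ωB97M-V/def2-TZVP//B3LYP-D3(BJ)/def2-SVP in the gas phase, in free energy (harmonic, 1 M), above the reactant at its lowest located minimum. With the low modes after Grimme, it gives a barrier of 9.0 kcal/mol at ωB97M-V/def2-TZVP//B3LYP-D3(BJ)/def2-SVP in the gas phase, in free energy (low modes after Grimme, 1 M), above the reactant at its lowest located minimum.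

Where does the step lead, once the ring has closed?

The step has a reaction energy of -52.7 kcal/mol at ωB97M-V/def2-TZVP//B3LYP-D3(BJ)/def2-SVP in the gas phase, in electronic energy, between the minima at the two ends of the path.

It also has a reaction energy of -44.7 kcal/mol at B3LYP-D3(BJ)/def2-SVP in the gas phase, in electronic energy, between the minima at the two ends of the path.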